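The bonds to make and break can be read from this scheme: `COC(OC)[C@@H:5]1[CH:3]=[CH:6][CH2:11][CH:7]=[CH:2]1>>COC(OC)[c:5]1[cH:3][cH:6][cH:11][cH:7][cH:2]1.[H][H]`.

The step drawn here, read from left to right, is a loss of dihydrogen from a cyclohexa-1,4-diene to an arene.

H5-H11 forms, and it is the one new bond; H5-C5 and C11-H11 are the two that break. On the left stands a single molecule, `COC(OC)[CH:5]1[CH:3]=[CH:6][CH2:11][CH:7]=[CH:2]1`, a six-membered carbon ring with double bonds at C3-C6 and C7-C2. The two saturated ring carbons are C5 and C11, joined through C3 and C6 on one side and through C2 and C7 on the other. C5 carries H5 and a side group, a carbon bearing one hydrogen and two methoxy groups. C11 is a ring methylene carbon with H11 and one further hydrogen. On the right stand two molecules. One is `COC(OC)[c:5]1[cH:3][cH:6][cH:11][cH:7][cH:2]1`, a benzene ring with that same side group on C5, where no ring hydrogen remains. The other is `[H][H]`, dihydrogen, made of H5 and H11. C5-C3, C5-C2, C6-C11 and C11-C7 are drawn single on the left and gain double-bond character in the benzene ring. C3-C6 and C7-C2, drawn double on the left, are bonds of that same ring on the right.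

The energies are electronic, in the gas phase; each reaction energy is taken between the separate, relaxed molecules of the two sides; only the level of the energy changes: the geometries are those of B3LYP-D3(BJ)/def2-SVP. From B3LYP-D3(BJ)/def2-SVP to B3LYP-D3(BJ)/def2-TZVP this step's reaction energy goes from -3.0 kcal/mol to -4.6 kcal/mol: a shift of -1.6 kcal/mol. For this class (117 counted steps), the median shift is -1.9 kcal/mol and eight of ten fall between -2.1 kcal/mol and -1.6 kcal/mol; among those counted, this step lies at the upper end of that span. On a further step of the class, the class's rule gives its reaction energy at B3LYP-D3(BJ)/def2-TZVP as the one at B3LYP-D3(BJ)/def2-SVP less 1.9 kcal/mol, usually to within 0.3 kcal/mol (how far the span above reaches from its median); such a margin covers the move from one level to the other and says nothing of the error left at the second. This step by the rule: -3.0 kcal/mol less 1.9 kcal/mol comes to -4.9 kcal/mol; the calculation at B3LYP-D3(BJ)/def2-TZVP has -4.6 kcal/mol; the difference, 0.3 kcal/mol, is inside the margin.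

How often such an estimate holds was counted on some computed cases of the class; for further cases it may hold less often.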